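Question: which bonds does the step `c1ccc([C:6]2=[CH:8][CH2:7]C[CH2:1]2)cc1>>c1ccc([C:6]2=[CH:1]C[CH:7]=[CH:8]2)cc1.[H][H]` make and break, on which atoms, and what reaction energy goes with it?

The bond H1-H7 has to be made, and the bonds H1-C1 and C7-H7 have to be broken. As drawn, from left to right, this step is a loss of dihydrogen from a five-membered ring (a 1,4-elimination across the ring).

On the left stands one molecule, `[CH:8]1=[C:6](c2ccccc2)[CH2:1]C[CH2:7]1`: a cyclopentene ring with its double bond at C6-C8 and a phenyl group on C6. On the right stand two molecules: `[CH:7]1=[CH:8][C:6](c2ccccc2)=[CH:1]C1`, a cyclopentadiene ring that carries a phenyl group on C6, and dihydrogen, `[H][H]`. H1 sits on C1 and H7 sits on C7. Each of these two carbons is a ring methylene in the reactant and bears a single hydrogen in the diene. The new H1-H7 bond joins two hydrogens from different carbons. C1 and C7 are linked through one methylene carbon on one side of the ring and through C6 and C8 on the other. C1 stands directly next to the phenyl-bearing C6, whereas C7 is two ring bonds away from it. C1-C6 and C8-C7 each rise to a double bond, and C6-C8 drops to a single bond. The phenyl group then stands on an inner carbon of the diene. Neither side carries a formal charge.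

Throughout this class one molecule becomes two; energies, geometries and harmonic frequencies alike come from B3LYP-D3(BJ)/def2-SVP, gas phase; the two reaction energies told here are taken between the separate, relaxed molecules of the two sides, as the product side's energy less the reactant side's; free energies are for ideal gases at 298.15 K, each species at 1 atm. This step's reaction energy: 33.3 kcal/mol in electronic energy, 17.5 kcal/mol in free energy; the correction is -15.8 kcal/mol. The entropy term alone comes to -8.7 kcal/mol: two molecules move and turn freely where one did, and what was vibration is now free motion; zero-point energy and thermal enthalpy make up the other -7.1 kcal/mol of the correction. Taking every class together, over 8,144 computed steps in which one molecule becomes two, none larger than 24 non-hydrogen atoms, the middle one of the corrections is -15.1 kcal/mol; four in five stay between -17.1 kcal/mol and -13.3 kcal/mol; a step of an unknown class can go by this: take 15.1 kcal/mol off its electronic reaction energy, give or take 2.0 kcal/mol. The margin is too narrow for some kinds of splitting, though, which take off about 18 kcal/mol. The 210 steps counted for this class have their median correction at -14.7 kcal/mol, and four in five of the corrections lie between -15.8 kcal/mol and -14.0 kcal/mol; the step told here stands at the lower end of that range. The class's rule gives a further step's reaction energy in free energy as its electronic reaction energy less 14.7 kcal/mol, give or take 1.1 kcal/mol (how far that range reaches from its median); both margins are on the correction between the two kinds of energy, neither on the level's own error. On this step, by the count of molecules alone, 33.3 kcal/mol less 15.1 kcal/mol gives 18.2 kcal/mol, 0.7 kcal/mol from the computed 17.5 kcal/mol: inside the count's margin of 2.0 kcal/mol. With the class's median instead, 33.3 kcal/mol less 14.7 kcal/mol makes 18.6 kcal/mol, 1.1 kcal/mol away from the computed 17.5 kcal/mol, inside the class's margin of 1.1 kcal/mol; the nearer estimate is the coarser one.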